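Before any energy is asked for, what does the drawing itself allow one to say? In `C1COC([C:7]([O:4][CH2:6][CH:1]=[CH2:9])=[CH2:5])O1` the oxygen O4 links two carbon chains. On one side stands C7, joined to the methylene end C5 by a double bond. On the other side stands the methylene C6, joined to C1, and C1 is joined to the methylene end C9 by a double bond. Which groups sit on these atoms? C7 alone carries anything beyond hydrogen: a five-membered ring with two oxygens, an acetal ring, attached through the carbon between those oxygens. C5, C6, C1 and C9 carry hydrogens and nothing else.

What has to change? C5-C9 forms and O4-C6 breaks. C7-O4 rises to a double bond, and so does C6-C1. C5-C7 drops to a single bond, and so does C1-C9. The result is `[CH2:6]=[CH:1][CH2:9][CH2:5][C:7](=[O:4])C1OCCO1`, a ketone with the acetal ring on C7 and a terminal double bond between C1 and C6.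

Is there a fork at all, then? The bonds offer none, for the list of changes is the same on both paths. The paths differ by name alone, in the shape of the transition state, where the reacting atoms form a ring of six atoms: chair on one path, boat on the other. What could the drawn structure say about these two shapes?

The forecaster reasoned that the acetal ring on C7 would point outward in both arrangements. It thought that this group would act on both transition states almost equally. The forecaster argued that the chair would keep the two halves staggered, while the boat would bring the C7 and C1 ends face to face. That eclipsed alignment was expected to add repulsion between the two fragments. The forecaster judged that this penalty would be the main difference between the paths. The forecaster expected that the chair path would have the lower barrier and that a gap of definite size would separate the two.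

The level is ωB97M-V/def2-TZVP//B3LYP-D3(BJ)/def2-SVP in the gas phase and the energies are given in electronic energy, unless something else is named; a barrier is counted from the reactant at its lowest located minimum. On the order of the two barriers, the blind forecast that the chair path would have the lower barrier holds: the barrier in electronic energy above the reactant at its lowest located minimum at ωB97M-V/def2-TZVP//B3LYP-D3(BJ)/def2-SVP in the gas phase on the chair path, 30.4 kcal/mol, is lower than that on the boat path, 35.5 kcal/mol. The blind forecast of 6.0 kcal/mol for the gap by which the chair path would lie below the other, both barriers taken in electronic energy above the reactant at its lowest located minimum at ωB97M-V/def2-TZVP//B3LYP-D3(BJ)/def2-SVP in the gas phase, came out 0.9 kcal/mol too large, which counts as a hit.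

What size does the gap have? In the calculation, the barrier in electronic energy above the reactant at its lowest located minimum at ωB97M-V/def2-TZVP//B3LYP-D3(BJ)/def2-SVP in the gas phase of the boat path lies 5.1 kcal/mol above that of the chair path, and the chair path is favoured over the boat path, of the paths computed.

What about the far end of each path? Each path ends in `C=CCCC(=O)C1OCCO1`, and the reaction energy in electronic energy between the separate, relaxed molecules of the two sides at ωB97M-V/def2-TZVP//B3LYP-D3(BJ)/def2-SVP in the gas phase on the chair path, -19.1 kcal/mol, and that on the boat path, -19.1 kcal/mol, are about the same.

A sceptic still wants to see the two saddle points themselves. How far has each path come, and what has to be measured to tell? Bond orders are Wiberg bond orders in the IAO basis and charges are IAO charges, at B3LYP-D3(BJ)/def2-SVP. In the computed structures, the transition state is central in both paths. Turning to progress and to the charges at the saddle points, the two paths are about the same in the mean share of their change in bond order that the two forming and breaking bonds have made, the charge on O4, the charge on C6 and the charge on C9, all at the transition state.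

What differs, then? Do the two bond changes keep pace with each other on each path? The synchronicity at the chair transition state, 0.75, is larger than that at the boat transition state, 0.69. Which of the two bonds has moved further at each saddle point? O4-C6 is further along than C5-C9 at the chair transition state, and O4-C6 is further along than C5-C9 at the boat transition state.

Does any single atom carry a different charge on the two paths? The atom to ask about is the methylene end C5: the charge on C5 at the chair transition state, -0.31 e, is more positive than that at the boat transition state, -0.34 e.

A last question: what do the two barriers come to at the level that supplied the geometries? The barrier in electronic energy above the reactant at its lowest located minimum at B3LYP-D3(BJ)/def2-SVP in the gas phase on the boat path, 28.9 kcal/mol, is higher than that on the chair path, 24.3 kcal/mol.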